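`F/[CH:6]=[CH:3]/[CH:4]=[CH2:8].c1cc(C[CH:7]=[O:5])ccn1`

Notes to self, starting with what sits on the reacting atoms. The aldehyde `[O:5]=[CH:7]Cc1ccncc1` is the same throughout: its carbonyl carbon C7 carries one hydrogen, the oxygen O5 and a methylene that leads to a pyridine ring, joined at the ring position across from the nitrogen. The diene partner has a bare methylene end at C8, and at its other end sits C6, which bears the group that varies. C4 and C3 stand inside the chain with one hydrogen each.

The fluoro member as drawn: `F/[CH:6]=[CH:3]/[CH:4]=[CH2:8].c1cc(C[CH:7]=[O:5])ccn1>>F[C@H:6]1[CH:3]=[CH:4][CH2:8][C@H:7](Cc2ccncc2)[O:5]1`.

Two bonds form, C8-C7 and C6-O5, and the reacting atoms make a ring of six atoms at the transition state. C7-O5 drops to a single bond, C8-C4 drops to a single bond, C3-C6 drops to a single bond, and C4-C3 rises to a double bond.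

The dienes are `[CH2:8]=[CH:4]/[CH:3]=[CH:6]/F` (fluoro), `[CH2:8]=[CH:4]/[CH:3]=[CH:6]/C(F)(F)F` (trifluoromethyl), `[CH2:8]=[CH:4]/[CH:3]=[CH:6]/C` (methyl), `[CH2:8]=[CH:4]/[CH:3]=[CH:6]/Cl` (chloro), `[CH2:8]=[CH:4]/[CH:3]=[CH:6]/Br` (bromo) and `[CH2:8]=[CH:4][CH:3]=[CH2:6]` (hydrogen). Three groups are attached to C6 through a halogen atom: fluoro, chloro and bromo. Two are attached through carbon: methyl and trifluoromethyl. The hydrogen member has a plain methylene at C6, like the one at C8. In every member the varied group sits directly on the carbon that takes O5, and C8, the carbon that takes C7, stays the same.

The forecaster reasoned that the diene would donate into the carbonyl and that positive charge would gather on C6. A methyl group should help on both counts, so the methyl member should have the lowest barrier, below hydrogen. Hydrogen would then be the neutral reference in second place. The forecaster thought that halogens would withdraw electrons from the diene and put their barriers above hydrogen. Their lone pairs could give some charge back to C6, but the forecaster judged that the inductive pull would be stronger. Bromine should pull least, so bromo should come lowest among the three, then chloro, then fluoro. The forecaster argued that the trifluoromethyl group would pull hard with no lone pair to give back, and that it would have the highest barrier of the six.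

Energies now: energies are given in electronic energy at ωB97M-V/def2-TZVP//B3LYP-D3(BJ)/def2-SVP in the gas phase and a barrier is counted from the separated molecules, unless something else is named.

The blind forecast that the barriers would rise in the order the methyl member, the hydrogen member, the bromo member, the chloro member, the fluoro member and the trifluoromethyl member does not hold: in rising order of the barrier in electronic energy above the separated molecules at ωB97M-V/def2-TZVP//B3LYP-D3(BJ)/def2-SVP in the gas phase: the fluoro member, 20.5 kcal/mol, and the methyl member, 20.7 kcal/mol, about the same; the chloro member, 22.6 kcal/mol, and the bromo member, 23.0 kcal/mol, about the same; the hydrogen member, 24.4 kcal/mol; the trifluoromethyl member, 25.5 kcal/mol. Across the six, the barrier spans a range of 5.0 kcal/mol between the lowest and the highest value of the barrier in electronic energy above the separated molecules at ωB97M-V/def2-TZVP//B3LYP-D3(BJ)/def2-SVP in the gas phase in the series.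

Reaction energies next. In rising order of the reaction energy in electronic energy between the separate, relaxed molecules of the two sides at ωB97M-V/def2-TZVP//B3LYP-D3(BJ)/def2-SVP in the gas phase: the fluoro member, -38.2 kcal/mol; the bromo member, -35.0 kcal/mol, and the chloro member, -34.2 kcal/mol, about the same; the methyl member, -29.7 kcal/mol, and the trifluoromethyl member, -29.5 kcal/mol, and the hydrogen member, -29.0 kcal/mol, about the same. Does the reaction energy go along with the barrier here?

Among the six members, in eight of the ten pairs that differ in both, the lower barrier in electronic energy above the separated molecules at ωB97M-V/def2-TZVP//B3LYP-D3(BJ)/def2-SVP in the gas phase goes with the lower reaction energy between the separate, relaxed molecules of the two sides, in the other two with the higher; in three further pairs the barrier differs though the reaction energy does not.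

Next, the transition states themselves: the bond orders are of Wiberg's kind, in the IAO basis and the charges are IAO charges, at B3LYP-D3(BJ)/def2-SVP. Start with C6, the carbon bearing the varied group. The calculation has a charge of 0.30 e on C6 at the transition state of the fluoro member, a charge of -0.04 e on C6 at the transition state of the trifluoromethyl member and a charge of 0.04 e on C6 at the transition state of the methyl member. The remaining three carry a charge of -0.01 e on C6 at the transition state of the chloro member, a charge of -0.06 e on C6 at the transition state of the bromo member and a charge of -0.12 e on C6 at the transition state of the hydrogen member. Does the charge on C6 go along with the barrier here?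

Among the six members, in eleven of the twelve pairs that differ in both, the lower barrier in electronic energy above the separated molecules at ωB97M-V/def2-TZVP//B3LYP-D3(BJ)/def2-SVP in the gas phase goes with the more positive charge on C6 at the transition state, in the other one with the more negative; in one further pair the barrier differs though that charge does not.

Now the carbon-oxygen distance in the optimised structures. Here we have C6-O5 measuring 2.06 Å at the transition state of the fluoro member, C6-O5 measuring 2.02 Å at the transition state of the trifluoromethyl member and C6-O5 measuring 2.09 Å at the transition state of the methyl member. The other three have C6-O5 measuring 2.08 Å at the transition state of the chloro member, C6-O5 measuring 2.08 Å at the transition state of the bromo member and C6-O5 measuring 2.05 Å at the transition state of the hydrogen member.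

How do the two new bonds compare in the halogen members? C8-C7 is further along than C6-O5 at the transition state of the fluoro member, and C8-C7 is further along than C6-O5 at the transition state of the chloro member. For bromo, at the transition state of the bromo member, C6-O5 is less advanced than C8-C7.

And how evenly do the two new bonds change across all six? The saddle points give a synchronicity of 0.78 at the transition state of the fluoro member, a synchronicity of 0.87 at the transition state of the trifluoromethyl member and a synchronicity of 0.80 at the transition state of the methyl member. The others come in at a synchronicity of 0.75 at the transition state of the chloro member, a synchronicity of 0.74 at the transition state of the bromo member and a synchronicity of 0.86 at the transition state of the hydrogen member.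

Last, the place of each saddle point on the path. The transition state of the fluoro member is early, and the transition state of the chloro member is early. The transition state of the trifluoromethyl member is central, and the transition state of the methyl member is central. The transition state of the bromo member is central, and the transition state of the hydrogen member is central.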